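Take only what is drawn, and trust nothing else yet: `[C@H]1(C[C@@H](n2c3c(c(cc[n:4]3)N)nn2)CO1)CO.[CH2:5]([Br:6])c1ccc(F)cc1>>c1(ccc(cc1)F)[CH2:5][n+:4]1c2c(c(cc1)N)nnn2[C@@H]1C[C@H](OC1)CO.[Br-:6]`. N4 has two neighbours, both ring carbons, and one of them is a fusion carbon. That fusion carbon is bonded to the ring nitrogen bearing the oxygen-containing ring with its hydroxymethyl group. The amino group stands on the ring carbon opposite N4. C5 is a methylene carbon bearing Br6 and the fluorophenyl ring, and the fluorine stands opposite the methylene on that ring. As drawn, the step is a substitution of halide by a pyridine-type nitrogen. N4-C5 forms and C5-Br6 breaks in the same step, and the products are a cation and a bromide anion.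

What has to be known? How long are the two bonds at the saddle point, and against what should those lengths be judged? As yardsticks, the computation gives C5-Br6 of length 1.96 Å at the reactant end of the path and N4-C5 at 1.49 Å at the product end. For the saddle point, the computed structure has lengths of 1.97 Å for N4-C5 and 2.59 Å for C5-Br6 in the transition structure. A length alone is a distance between atoms, so what bonding is present between them? Here GFN2-xTB supplied charges and Wiberg bond orders. Bonding around C5 comes out as N4-C5 with a bond order of 0.35 at the saddle point and C5-Br6 with a bond order of 0.44. How straight is the line through the three reacting atoms? The geometry has an angle N4-C5-Br6 of 158° at the transition state.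

Which partner gives electrons? The substrate has given up charge at the saddle point, and the fluorobenzyl bromide has taken up charge at the saddle point.

That leaves the one question the drawing cannot touch: how high is the step?

The source of coordinates and energies is the neural network potential OrbMol v2. Gas-phase electronic energy is meant, measured from the isolated molecules, save where noted. The step has a barrier of 22.8 kcal/mol. The path was followed from a single initial conformer. The potential stands in for ωB97M-V in def2-TZVPD.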